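Here is the step as drawn: `C/[N:9]=[CH:8]/[N-:1][N+:2]#[C:4]c1ccc(C(F)(F)F)cc1>>C[n:9]1[cH:8][n:1][n:2][c:4]1-c1ccc(C(F)(F)F)cc1`. Start with what sits on the reacting atoms. C4 carries a phenyl ring with a trifluoromethyl group at its para position, and it is tied to N2 by a triple bond. N9 carries a methyl group and is double-bonded to C8. C8 carries one hydrogen and links N9 to N1. The chain has formal charges side by side: minus on N1, plus on N2.

As drawn, from left to right, this step is a ring closure of an N-imidoyl nitrile imine to a 4H-1,2,4-triazole.

One new bond is drawn, C4-N9, and it closes a five-membered ring of N9, C8, N1, N2 and C4. The formal charges are gone in the product. The other changes are shifts within the chain: C8-N9 drops to a single bond, N1-C8 rises to a double bond, and C4-N2 goes from a drawn triple bond to a drawn double bond.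

That leaves plain questions for a chemist looking at the drawing. How close are C4 and N9 at the top of the climb? Has the chain already shifted its bonds by then? What happens to the charge on the two atoms being joined? How high is the climb, and where does the step end?

The optimised saddle point has C4-N9 at 2.46 Å at the transition state, set against C4-N9 at 1.38 Å at the product end of the path. It has a single imaginary frequency of 187i cm-1.

For the bonding, charges are IAO charges and bond orders are Wiberg bond orders in the IAO basis, at B3LYP-D3(BJ)/def2-SVP. The new bond stands as C4-N9 with a bond order of 0.19 at the transition state, and C4-N9 has made 12% of its change in bond order. Along the chain, the saddle point has N1-C8 with a bond order of 1.19, C4-N2 with a bond order of 2.19 and C8-N9 with a bond order of 1.74. This is an early transition state. Along the path the bonds change in one stage.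

Now the two atoms being joined. N9 shows -0.34 e on N9 at the reactant end of the path and -0.33 e on N9 at the transition state. C4 shows 0.08 e on C4 at the reactant end of the path and 0.15 e on C4 at the transition state.

Next comes the cost of the climb. For the energies, unless the sentence names something else, read every energy as enthalpy at ωB97M-V/def2-TZVP on geometries from B3LYP-D3(BJ)/def2-SVP in the gas phase and every barrier as measured from the minimum at the reactant end of the path. In the calculation, level after level on the same structures (the saddle point and the minima on both sides, from B3LYP-D3(BJ)/def2-SVP), the barrier in enthalpy above the minimum at the reactant end of the path in the gas phase reads 5.0 kcal/mol at B3LYP-D3(BJ)/def2-SVP, 5.0 kcal/mol at B3LYP-D3(BJ)/def2-TZVP, 5.5 kcal/mol at M06-2X/6-311+G(d,p), 5.2 kcal/mol at M06-2X/6-31G(d) and 3.7 kcal/mol at ωB97M-V/def2-TZVP.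

The reactant carries formal charges, and a chemist choosing a solvent asks whether the medium moves the barrier. Going from the gas phase to the SMD (solvation model based on density) continuum model of acetonitrile at B3LYP-D3(BJ)/def2-SVP, in electronic energy, moves the barrier, counted from the minimum at the reactant end of the path, by 0.4 kcal/mol: the two values count as about the same. Going from the gas phase to the SMD (solvation model based on density) continuum model of toluene at B3LYP-D3(BJ)/def2-SVP, in electronic energy, moves the barrier, counted from the minimum at the reactant end of the path, by 0.3 kcal/mol: the two values count as about the same.

The calculation closes the step, at the triazole, with a reaction energy that comes to -59.8 kcal/mol in enthalpy between the minima at the two ends of the path at ωB97M-V/def2-TZVP//B3LYP-D3(BJ)/def2-SVP in the gas phase.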